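What can be read off the drawings before any energy is known? In `C=C[C:1]#[N+:5][O-:3]` a vinyl group sits on C1, and C1 is tied through N5 to the formally negative O3. In `C[C:8]1=[CH:9]C1` the ring has three carbons; C8 carries a methyl group, C9 a hydrogen. The product `C=C[C:1]1=[N:5][O:3][C@:8]2(C)C[C@H:9]12` tells which atoms meet. C1-C9 forms and O3-C8 forms, and the oxygen ends up on the carbon that bears the methyl group. At the transition state the reacting atoms form a ring of five atoms.

How high should the climb be, and where does the product land? The forecaster reasoned that trading two pi bonds for two sigma bonds should release energy. It reasoned that turning the three-membered alkene into a saturated three-membered ring should add a further release. The forecaster thought the vinyl group would lose part of its conjugation with the dipole on the way up, and it thought this would push the barrier up slightly. The methyl group was expected to cost next to nothing. The forecaster judged that the ring alkene should react readily, so it expected a barrier below that of a plain alkene.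

Before any number can be weighed, its terms have to be fixed: unless something else is named, an energy here is an electronic energy at ωB97M-V/def2-TZVP on geometries from B3LYP-D3(BJ)/def2-SVP in the gas phase, and a barrier is counted from the separated molecules. In those terms the saddle point stands at a barrier of 9.6 kcal/mol in electronic energy above the separated molecules at ωB97M-V/def2-TZVP//B3LYP-D3(BJ)/def2-SVP in the gas phase. On the height of the climb, the blind forecast of 6.0 kcal/mol for the barrier in electronic energy above the separated molecules at ωB97M-V/def2-TZVP//B3LYP-D3(BJ)/def2-SVP in the gas phase lies 3.6 kcal/mol under the calculated value. For the product side the calculation finds a reaction energy in electronic energy between the separate, relaxed molecules of the two sides at ωB97M-V/def2-TZVP//B3LYP-D3(BJ)/def2-SVP in the gas phase that comes to -76.0 kcal/mol. The blind forecast of -62.0 kcal/mol for the reaction energy in electronic energy between the separate, relaxed molecules of the two sides at ωB97M-V/def2-TZVP//B3LYP-D3(BJ)/def2-SVP in the gas phase lies 14.0 kcal/mol over the calculated value.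

From where else can the same saddle point be counted? The two partners can first settle into a complex, and from that starting point the computed result is a barrier of 13.9 kcal/mol in electronic energy above the complex of the two partners at ωB97M-V/def2-TZVP//B3LYP-D3(BJ)/def2-SVP in the gas phase.

What does the choice of level do on the same geometries? Side by side, on the geometries optimised at B3LYP-D3(BJ)/def2-SVP, the saddle point's and those of the minima on both sides, the barrier in electronic energy above the separated molecules in the gas phase comes to 5.5 kcal/mol at B3LYP-D3(BJ)/def2-SVP, 4.6 kcal/mol at B3LYP-D3(BJ)/6-31G(d), 7.9 kcal/mol at PBE0-D3(BJ)/def2-TZVP and 9.6 kcal/mol at ωB97M-V/def2-TZVP. Against the level of the geometry itself, set against B3LYP-D3(BJ)/def2-SVP, PBE0-D3(BJ)/def2-TZVP//B3LYP-D3(BJ)/def2-SVP raises the barrier, counted from the separated molecules, by 2.4 kcal/mol, both in electronic energy in the gas phase. For the other basis, set against B3LYP-D3(BJ)/def2-SVP, B3LYP-D3(BJ)/6-31G(d)//B3LYP-D3(BJ)/def2-SVP moves the barrier, counted from the separated molecules, by 1.0 kcal/mol, which counts as about the same, both in electronic energy in the gas phase.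

What remains to be asked is the medium. With acetonitrile as the surroundings, going from the gas phase to the SMD (solvation model based on density) continuum model of acetonitrile at B3LYP-D3(BJ)/def2-SVP, in electronic energy, raises the barrier, counted from the separated molecules, by 1.8 kcal/mol. With toluene, going from the gas phase to the SMD (solvation model based on density) continuum model of toluene at B3LYP-D3(BJ)/def2-SVP, in electronic energy, raises the barrier, counted from the separated molecules, by 2.0 kcal/mol.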